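At the reactant end of the path, before any bond has started to change, the two partners are the azide `CS(=O)(=O)N=[N+]=[N-]` and the alkene `C/C=C/[N+](=O)[O-]`. The reaction as drawn, with the reacting atoms labelled, is `CS(=O)(=O)[N:8]=[N+:4]=[N-:7].C/[CH:6]=[CH:2]/[N+](=O)[O-]>>CS(=O)(=O)[N:8]1[N:4]=[N:7][C@@H:6](C)[C@@H:2]1[N+](=O)[O-]`. As drawn, from left to right, this step is a 1,3-dipolar cycloaddition of an azide to an alkene.

In the azide, three nitrogens form a chain: N8 carries the methylsulfonyl group through its sulfur, N4 in the middle bears a formal positive charge, and N7 at the open end bears a formal negative charge. In the alkene, C2 carries the nitro group and C6 the methyl group, each with one hydrogen, and the drawing places these two groups trans across the double bond C2-C6. Two bonds form, N8-C2 and N7-C6. Each joins one end of the nitrogen chain to one alkene carbon, and the sulfonyl-bearing nitrogen goes to the nitro-bearing carbon. The drawn product holds a five-membered ring of N8, N4, N7, C6 and C2. The nitro group stays on C2 and the methyl group on C6, and N8 keeps the methylsulfonyl group. The sulfur and its two oxygens, like the nitro group, are drawn alike on both sides. The drawn product carries defined stereocentres at C2 and C6.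

What follows is electronic energy at B3LYP-D3(BJ)/def2-SVP in the gas phase, with each barrier counted from the complex of the two partners, wherever nothing else is named. By bond order is meant the Wiberg bond order in the IAO basis.

The atoms to look at are N8 and C2, and N7 and C6, the two pairs that must join. 2% into the stretch of the path in which the bonds change, the electronic energy at B3LYP-D3(BJ)/def2-SVP in the gas phase stands at 11.2 kcal/mol above the complex of the two partners; N8-C2 is 2.50 Å long (bond order 0.05), N7-C6 is 2.50 Å long (0.06).

Where does the transition state lie on this stretch? The transition state is reached at 46% of the stretch of the path in which the bonds change. How high does the energy stand there? That saddle point carries a barrier of 24.3 kcal/mol above the complex of the two partners, in electronic energy at B3LYP-D3(BJ)/def2-SVP in the gas phase; beside it stands a barrier of 27.6 kcal/mol above the complex of the two partners, in electronic energy at ωB97M-V/def2-TZVP//B3LYP-D3(BJ)/def2-SVP in the gas phase. How far have the two forming bonds come at that point? The two forming bonds have made 39% of their change in bond order at the transition state, on average: by that measure (under 40% early, over 60% late) it is early; where it lies on the way, in per cent of the stretch, is another measure. The path runs in one stage.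

The look now goes back to N8-C2 and N7-C6. 99% into the stretch of the path in which the bonds change, the electronic energy at B3LYP-D3(BJ)/def2-SVP in the gas phase stands at 7.0 kcal/mol below the complex of the two partners; N8-C2 is 1.54 Å long (bond order 0.94), N7-C6 is 1.52 Å long (0.95). The path goes on beyond the point at 99% of that stretch: the energy there is still 9.4 kcal/mol above the minimum at the product end of the path. The calculation gives a -16.4 kcal/mol reaction energy between the minima at the two ends of the path, in electronic energy at B3LYP-D3(BJ)/def2-SVP in the gas phase. This step's reaction energy is better taken from ωB97M-V/def2-TZVP, which on the same geometries gives -23.9 kcal/mol.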